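Methyl groups and a vinyl group sit on or next to the reacting atoms in `C/[CH:6]=[C:5](/C)[O:1][B:8](C)C.C=C[CH:3]=[O:4]>>C=C[C@H:3]([C@H:6](C)[C:5](C)=[O:1])[O:4][B:8](C)C`. As drawn, from left to right, this step is an aldol addition of a boron enolate to an aldehyde over a ring of six in which boron passes from the enolate's oxygen to the aldehyde's. On the left stand two molecules. The enolate `C/[CH:6]=[C:5](/C)[O:1][B:8](C)C` has a double bond between C5 and C6; C6 carries one methyl group and one hydrogen, C5 carries a second methyl group and O1, and O1 is bonded to B8, which bears two further methyl groups. As drawn, the methyl groups on C5 and C6 lie on opposite sides of that double bond, which places O1 and the methyl group of C6 on one side. The aldehyde `C=C[CH:3]=[O:4]` is propenal: C3 carries one hydrogen and a vinyl group and is double-bonded to O4. On the right stands one molecule, `C=C[C@H:3]([C@H:6](C)[C:5](C)=[O:1])[O:4][B:8](C)C`, a ketone in which O1 is the carbonyl oxygen on C5. C6-C3 forms, B8-O4 forms and O1-B8 breaks. C5-O1 rises to a double bond, C6-C5 drops to a single bond and O4-C3 drops to a single bond. C3 bears hydrogen, the vinyl group, O4 and C6; C6 bears hydrogen, its methyl group, C3 and C5. Each of these two carbons is drawn with a defined configuration. Each reaction energy is taken between the separate, relaxed molecules of the two sides; both levels are run on one set of geometries, from B3LYP-D3(BJ)/def2-SVP; the comparison is of electronic energies in the gas phase. This step's reaction energy reads -25.3 kcal/mol at M06-2X/def2-TZVP and -26.2 kcal/mol at ωB97M-V/def2-TZVP: the reaction energy shifts by -0.9 kcal/mol. Among the 54 steps counted for this class, shifts run from -1.0 kcal/mol to -0.2 kcal/mol in eight cases of ten, with a median of -0.7 kcal/mol; this step is among those counted and lies inside that span. As to a further step of the class, take 0.7 kcal/mol off the value at M06-2X/def2-TZVP, and the result estimates that step's reaction energy at ωB97M-V/def2-TZVP, give or take 0.5 kcal/mol (how far that span reaches from its median); the margin is on the shift between the two levels alone, not on how accurate either level is. Applied to this step, the rule turns -25.3 kcal/mol into -26.0 kcal/mol (less 0.7 kcal/mol); the calculation at ωB97M-V/def2-TZVP has -26.2 kcal/mol, a gap of 0.2 kcal/mol, inside the margin.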